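Looking at `C=C/[CH:3]=[CH:7]\[CH:4]=[CH:1]/[CH2:9]c1cc(F)cc(F)c1>>C=C[CH2:3]/[CH:7]=[CH:4]\[CH:1]=[CH:9]\c1cc(F)cc(F)c1`, the forecaster thought of the saturated carbon C9 and the end carbon C3 as close enough for H9 to bridge them.

As drawn, from left to right, this step is a [1,5]-sigmatropic hydrogen shift.

The drawing is easy to read from left to right. The chain runs C3, C7, C4, C1, C9, and H9 starts on C9 and ends on C3. One bond forms, H9-C3, and one breaks, H9-C9. In the same step C9-C1 and C4-C7 each rise to a double bond, while C1-C4 and C7-C3 each drop to a single bond. C9 carries a benzene ring with two fluorines. In the reactant that ring stands on a saturated carbon, and in the product it stands on a double bond. C3 carries a vinyl group, drawn with its double bond on both sides.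

The forecaster reasoned from the groups at the two ends. It argued that the difluorophenyl ring on C9 would weaken the benzylic bond to H9. It expected the same ring to stabilise the character developing at C9 in the cyclic transition state. The vinyl group should do the same job at C3. With both ends stabilised by unsaturated groups, the barrier should fall below that of a bare pentadiene shift. For the overall balance, the forecaster reasoned that the product would win an aryl diene and give up the triene conjugation. It concluded that the step would be roughly thermoneutral to mildly exothermic, and that the transition state should stand near the middle of the path. The hydrogen transfer itself was expected to be nearly symmetric. The forecaster mistakenly reasoned that the aryl-stabilised C9 would release H9 reluctantly (such stabilisation in fact makes a hydrogen easier to release), and it expected the bond to C3 to be marginally the longer of the two.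

What, then, does the path look like? The saddle point in the calculation has a single imaginary frequency of 1509i cm-1. The path has a single stage, and along the path H9-C9 and H9-C3 change together. In that motion, H9-C9 makes up 53% of the stretching of the two forming and breaking bonds in the imaginary mode, and H9-C3 makes up 47% of the stretching of the two forming and breaking bonds in the imaginary mode.

Follow the hydrogen next, starting with the bond it leaves. The optimised structures have H9-C9 at 1.10 Å at the reactant end of the path and H9-C9 at 1.42 Å at the transition state. The forecast of 1.40 Å for H9-C9 was 0.02 Å too short, which counts as a hit.

The bond it moves into comes next, with H9-C3 at 1.11 Å at the product end of the path and H9-C3 at 1.48 Å at the transition state. The forecast of 1.45 Å for H9-C3 was 0.03 Å too short, which counts as a hit. Side by side, H9-C3 at the transition state, 1.48 Å, is longer than H9-C9, 1.42 Å.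

Lengths tell only part of the story for a chemist tracing electrons around the chain, and for that, bond orders are Wiberg bond orders in the IAO basis and charges are IAO charges. The migrating atom carries a charge of 0.15 e on H9 at the reactant end of the path and a charge of 0.14 e on H9 at the transition state. The carbon it leaves has a charge of -0.24 e on C9 at the reactant end of the path and a charge of -0.20 e on C9 at the transition state. The carbon that receives it has a charge of -0.14 e on C3 at the reactant end of the path and a charge of -0.21 e on C3 at the transition state.

The saddle point can now be read bond by bond. The two bonds to the hydrogen show a bond order of 0.46 for H9-C9 and a bond order of 0.42 for H9-C3. Along the chain, the pair drawn as new double bonds shows a bond order of 1.34 for C9-C1 and a bond order of 1.49 for C4-C7. The pair drawn as old double bonds shows a bond order of 1.43 for C1-C4 and a bond order of 1.31 for C7-C3. For the hydrogen's two bonds, H9-C9 stands at 50% of its change in bond order, and H9-C3 stands at 45% of its change in bond order. On average the two forming and breaking bonds stand at 47% of their change in bond order. On the look of the saddle point, the blind forecast that the transition state would be central holds: this is a central transition state.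

That leaves the energies, and for these, barriers are counted from the reactant at its lowest located minimum; unless something else is named they are given in enthalpy, in the gas phase, at B3LYP-D3(BJ)/def2-SVP. Across the whole step the calculation has a 0.8 kcal/mol reaction energy in enthalpy between the separate, relaxed molecules of the two sides at B3LYP-D3(BJ)/def2-SVP in the gas phase. The climb to the saddle point comes out as a barrier in enthalpy above the reactant at its lowest located minimum at B3LYP-D3(BJ)/def2-SVP in the gas phase that comes to 31.9 kcal/mol. The blind forecast of 28.0 kcal/mol for the barrier in enthalpy above the reactant at its lowest located minimum at B3LYP-D3(BJ)/def2-SVP in the gas phase was 3.9 kcal/mol too low.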